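Class, let's begin with the left-hand structure, `C[C:2](=[O:4])[N:3](C1CCCC1)[SiH3:1]`. Mark four labels now and keep them in mind: Si1, C2, N3 and O4. N3 holds three groups: the silyl group through Si1, a cyclopentyl ring, and C2. C2 in turn bears a methyl group and is double-bonded to O4, and O4 carries nothing else. Si1 has three hydrogens, and N3 is its only other partner. The ring is drawn with five carbons, and none of its bonds changes in the drawing.

Now put the two sides next to each other: `C[C:2](=[O:4])[N:3](C1CCCC1)[SiH3:1]>>C/[C:2]([O:4][SiH3:1])=[N:3]\C1CCCC1`. On the right you find Si1 on O4, a single bond between C2 and O4, and a double bond between C2 and N3. The methyl group stays on C2 and the ring stays on N3. You can therefore read the changes straight off the drawing. Si1-O4 forms. Si1-N3 breaks. C2-O4 drops to a single bond, and N3-C2 rises to a double bond.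

The step drawn here, read from left to right, is a 1,3-shift of a silyl group from nitrogen to oxygen.

You need two conventions for the walk along this path. For all that comes, the level here is B3LYP-D3(BJ)/def2-SVP in the gas phase and the kind of energy electronic energy, save where another is named; a barrier is measured from the minimum at the reactant end of the path. Also, bond orders are Wiberg bond orders in the IAO basis and charges are IAO charges.

The path runs in one stage. The atoms to watch are Si1, O4 and N3. 25% into the stretch of the path in which the bonds change, the electronic energy at B3LYP-D3(BJ)/def2-SVP in the gas phase stands at 7.4 kcal/mol above the minimum at the reactant end of the path; Si1-O4 is 2.09 Å long (bond order 0.27), Si1-N3 is 1.90 Å long (0.67).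

Where does the transition state lie? The transition state is reached at 45% of the stretch of the path in which the bonds change. And how far has the change in the bonds come there? The two forming and breaking bonds have made 51% of their change in bond order at the transition state, on average: by that measure (under 40% early, over 60% late) it is central; where it lies on the way, in per cent of the stretch, is another measure.

How high is the barrier? The climb comes out as a barrier of 11.6 kcal/mol in electronic energy above the minimum at the reactant end of the path at B3LYP-D3(BJ)/def2-SVP in the gas phase. Beside it stands a barrier of 9.6 kcal/mol in electronic energy above the minimum at the reactant end of the path at ωB97M-V/def2-TZVP//B3LYP-D3(BJ)/def2-SVP in the gas phase.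

Now go on along the path and look again at Si1-O4 and Si1-N3. 76% into the stretch of the path in which the bonds change, the electronic energy at B3LYP-D3(BJ)/def2-SVP in the gas phase stands at 6.7 kcal/mol above the minimum at the reactant end of the path; Si1-O4 is 1.77 Å long (bond order 0.66), Si1-N3 is 2.31 Å long (0.23). From the point at 76% of that stretch the energy has 3.5 kcal/mol yet to fall to the minimum at the product end of the path. The calculation gives a reaction energy in electronic energy between the minima at the two ends of the path at B3LYP-D3(BJ)/def2-SVP in the gas phase that comes to 3.2 kcal/mol.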